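Student: People quote several numbers for the barrier of one step, so which number is the barrier here?

Tutor: Start with the bonds that have to change in `C[N+:9](C)([CH2-:7])[CH2:2][CH2:6]C1CCC1>>C[N:9](C)[CH3:7].C1CC([CH:6]=[CH2:2])C1`: H6-C7 forms, H6-C6 breaks and C2-N9 breaks. Now read the left side. N9 carries the positive charge, and C7, bonded to it, carries the negative one. C2 hangs on N9, and C6 is bonded to C2. C6 also bears H6 and a ring. That ring, as drawn, has four carbons. H6 moves from C6 to C7, and C6-C2 rises to a double bond. The right side holds two molecules, the amine `CN(C)C` and the alkene `C=CC1CCC1`. As drawn, from left to right, this step is an alpha',beta elimination of a free ammonium ylide over five centres, the ylide carbon taking the beta hydrogen, giving an alkene and a tertiary amine.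

One saddle point links these two sides. How high does it stand above the reactant? Does that height depend on the kind of energy quoted? How far does it move with the method, and how far with the medium?

A height needs a reference. Energies are given in electronic energy at ωB97M-V/def2-TZVP//B3LYP-D3(BJ)/def2-SVP in the gas phase, unless something else is named, and a barrier is counted from the reactant at its lowest located minimum. The calculation gives the step a barrier of 15.7 kcal/mol in electronic energy above the reactant at its lowest located minimum at ωB97M-V/def2-TZVP//B3LYP-D3(BJ)/def2-SVP in the gas phase.

That bare figure is where the other kinds of energy start. With zero-point energy included, the step has a barrier of 13.8 kcal/mol in electronic energy with zero-point energy above the reactant at its lowest located minimum at ωB97M-V/def2-TZVP//B3LYP-D3(BJ)/def2-SVP in the gas phase. In enthalpy, the step shows a barrier of 13.7 kcal/mol in enthalpy above the reactant at its lowest located minimum at ωB97M-V/def2-TZVP//B3LYP-D3(BJ)/def2-SVP in the gas phase. The enthalpy of activation is the heat taken up at constant pressure in going from the reactant to the saddle point.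

Free energy comes next, and here the step has a barrier of 13.7 kcal/mol in free energy (harmonic, 1 atm) above the reactant at its lowest located minimum at ωB97M-V/def2-TZVP//B3LYP-D3(BJ)/def2-SVP in the gas phase. The other standard state gives a barrier of 13.7 kcal/mol in free energy (harmonic, 1 M) above the reactant at its lowest located minimum at ωB97M-V/def2-TZVP//B3LYP-D3(BJ)/def2-SVP in the gas phase. A separate treatment of the low modes gives a barrier of 13.8 kcal/mol in free energy (low modes after Grimme, 1 atm) above the reactant at its lowest located minimum at ωB97M-V/def2-TZVP//B3LYP-D3(BJ)/def2-SVP in the gas phase, and with that treatment the other standard state gives a barrier of 13.8 kcal/mol in free energy (low modes after Grimme, 1 M) above the reactant at its lowest located minimum at ωB97M-V/def2-TZVP//B3LYP-D3(BJ)/def2-SVP in the gas phase.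

The same comparison can be made at the level of the geometry. Going from electronic energy to electronic energy with zero-point energy at B3LYP-D3(BJ)/def2-SVP in the gas phase lowers the barrier, counted from the reactant at its lowest located minimum, by 1.9 kcal/mol. Going from electronic energy to enthalpy at B3LYP-D3(BJ)/def2-SVP in the gas phase lowers the barrier, counted from the reactant at its lowest located minimum, by 2.0 kcal/mol. Going from electronic energy to free energy (harmonic, 1 atm) at B3LYP-D3(BJ)/def2-SVP in the gas phase lowers the barrier, counted from the reactant at its lowest located minimum, by 2.0 kcal/mol.

Now the method itself. Keeping the structures of the saddle point and of the minima on both sides as B3LYP-D3(BJ)/def2-SVP gave them, the barrier in electronic energy above the reactant at its lowest located minimum in the gas phase is 6.8 kcal/mol at B3LYP-D3(BJ)/def2-SVP, 7.5 kcal/mol at B3LYP-D3(BJ)/6-31G(d), 7.8 kcal/mol at B3LYP-D3(BJ)/def2-TZVP, 13.5 kcal/mol at ωB97X-D/def2-TZVP and 15.7 kcal/mol at ωB97M-V/def2-TZVP. Each of these can also be set against the geometry's own level. Within the same functional, in electronic energy in the gas phase, the change from B3LYP-D3(BJ)/def2-SVP to B3LYP-D3(BJ)/6-31G(d)//B3LYP-D3(BJ)/def2-SVP moves the barrier, counted from the reactant at its lowest located minimum, by 0.7 kcal/mol, which counts as about the same. Next, in electronic energy in the gas phase, the change from B3LYP-D3(BJ)/def2-SVP to B3LYP-D3(BJ)/def2-TZVP//B3LYP-D3(BJ)/def2-SVP moves the barrier, counted from the reactant at its lowest located minimum, by 1.0 kcal/mol, which counts as about the same. With the other functional, in electronic energy in the gas phase, the change from B3LYP-D3(BJ)/def2-SVP to ωB97X-D/def2-TZVP//B3LYP-D3(BJ)/def2-SVP raises the barrier, counted from the reactant at its lowest located minimum, by 6.7 kcal/mol.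

One thing remains, the medium around the molecule. Going from the gas phase to a conductor-like polarizable continuum model of toluene at B3LYP-D3(BJ)/def2-SVP, in electronic energy, raises the barrier, counted from the reactant at its lowest located minimum, by 3.2 kcal/mol, and going from the gas phase to the SMD (solvation model based on density) continuum model of toluene at B3LYP-D3(BJ)/def2-SVP, in electronic energy, raises the barrier, counted from the reactant at its lowest located minimum, by 3.2 kcal/mol. Going from the gas phase to a conductor-like polarizable continuum model of acetonitrile at B3LYP-D3(BJ)/def2-SVP, in electronic energy, raises the barrier, counted from the reactant at its lowest located minimum, by 5.9 kcal/mol, and going from the gas phase to the SMD (solvation model based on density) continuum model of acetonitrile at B3LYP-D3(BJ)/def2-SVP, in electronic energy, raises the barrier, counted from the reactant at its lowest located minimum, by 7.5 kcal/mol.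

Where does the step lead? The step has a reaction energy of -47.8 kcal/mol in electronic energy between the minima at the two ends of the path at B3LYP-D3(BJ)/def2-SVP in the gas phase. The path has a reaction energy of -42.6 kcal/mol in electronic energy between the minima at the two ends of the path at ωB97M-V/def2-TZVP//B3LYP-D3(BJ)/def2-SVP in the gas phase.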